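The bonds to make and break can be read off `C[C:7]1=[C:6](C2CCC2)[CH2:5]S[CH2:1]1>>C[c:7]1[c:6](C2CCC2)[cH:5]s[cH:1]1.[H][H]`: H5-H1 forms, H5-C5 breaks and C1-H1 breaks. As drawn, from left to right, this step is a loss of dihydrogen from a five-membered ring (a 1,4-elimination across the ring).

The ring of the reactant holds sulfur between C1 and C5, and C6 and C7 are joined by its double bond. C6 carries the cyclobutyl group and C7 the methyl group. Each of C1 and C5 gives up one hydrogen, and the two hydrogens leave as one molecule. As drawn, C5-C6 rises to a double bond, C7-C1 rises to a double bond, and C6-C7 drops to a single bond.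

Where do the structures of this step come from? The saddle point and the minima on both sides were optimised at B3LYP-D3(BJ)/def2-SVP, and each further level here is a single point on those structures.

How high is the barrier at that level, and what does the reaction energy come to? The setting, unless another is named: electronic energy, B3LYP-D3(BJ)/def2-SVP, the gas phase, with a barrier measured from the reactant at its lowest located minimum. The calculation arrives at a 60.2 kcal/mol barrier above the reactant at its lowest located minimum, in electronic energy at B3LYP-D3(BJ)/def2-SVP in the gas phase. For the step as a whole there is a reaction energy that comes to 15.5 kcal/mol between the separate, relaxed molecules of the two sides, in electronic energy at B3LYP-D3(BJ)/def2-SVP in the gas phase.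

What do the other basis sets give, with the functional of the geometry's level kept? The single point at B3LYP-D3(BJ)/6-31G(d) yields a 64.2 kcal/mol barrier above the reactant at its lowest located minimum, in electronic energy at B3LYP-D3(BJ)/6-31G(d)//B3LYP-D3(BJ)/def2-SVP in the gas phase. Beside it stands a reaction energy that comes to 18.0 kcal/mol between the separate, relaxed molecules of the two sides, in electronic energy at B3LYP-D3(BJ)/6-31G(d)//B3LYP-D3(BJ)/def2-SVP in the gas phase. Set against B3LYP-D3(BJ)/def2-SVP, B3LYP-D3(BJ)/6-31G(d)//B3LYP-D3(BJ)/def2-SVP raises the barrier, counted from the reactant at its lowest located minimum, by 4.0 kcal/mol; both barriers are in electronic energy in the gas phase.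

The next basis set belongs to B3LYP-D3(BJ)/def2-TZVP. This single point yields a 60.3 kcal/mol barrier above the reactant at its lowest located minimum, in electronic energy at B3LYP-D3(BJ)/def2-TZVP//B3LYP-D3(BJ)/def2-SVP in the gas phase. For the two sides it has a reaction energy that comes to 13.0 kcal/mol between the separate, relaxed molecules of the two sides, in electronic energy at B3LYP-D3(BJ)/def2-TZVP//B3LYP-D3(BJ)/def2-SVP in the gas phase. Set against B3LYP-D3(BJ)/def2-SVP, B3LYP-D3(BJ)/def2-TZVP//B3LYP-D3(BJ)/def2-SVP moves the barrier, counted from the reactant at its lowest located minimum, by 0.1 kcal/mol: the two values count as about the same; both barriers are in electronic energy in the gas phase.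

And what do three other functionals give on these structures? Take PBE0-D3(BJ)/def2-TZVP to begin with. Its value for the saddle point is a 59.6 kcal/mol barrier above the reactant at its lowest located minimum, in electronic energy at PBE0-D3(BJ)/def2-TZVP//B3LYP-D3(BJ)/def2-SVP in the gas phase. The two sides stand apart by a reaction energy that comes to 16.5 kcal/mol between the separate, relaxed molecules of the two sides, in electronic energy at PBE0-D3(BJ)/def2-TZVP//B3LYP-D3(BJ)/def2-SVP in the gas phase. Set against B3LYP-D3(BJ)/def2-SVP, PBE0-D3(BJ)/def2-TZVP//B3LYP-D3(BJ)/def2-SVP moves the barrier, counted from the reactant at its lowest located minimum, by 0.6 kcal/mol: the two values count as about the same; both barriers are in electronic energy in the gas phase.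

What does M06-2X/6-31G(d) give? Here the saddle point stands at a 67.6 kcal/mol barrier above the reactant at its lowest located minimum, in electronic energy at M06-2X/6-31G(d)//B3LYP-D3(BJ)/def2-SVP in the gas phase. The two sides come with a reaction energy that comes to 19.2 kcal/mol between the separate, relaxed molecules of the two sides, in electronic energy at M06-2X/6-31G(d)//B3LYP-D3(BJ)/def2-SVP in the gas phase. Set against B3LYP-D3(BJ)/def2-SVP, M06-2X/6-31G(d)//B3LYP-D3(BJ)/def2-SVP raises the barrier, counted from the reactant at its lowest located minimum, by 7.4 kcal/mol; both barriers are in electronic energy in the gas phase.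

That leaves ωB97X-D/def2-SVP. Its single point yields a 65.5 kcal/mol barrier above the reactant at its lowest located minimum, in electronic energy at ωB97X-D/def2-SVP//B3LYP-D3(BJ)/def2-SVP in the gas phase. Next to it stands a reaction energy that comes to 18.9 kcal/mol between the separate, relaxed molecules of the two sides, in electronic energy at ωB97X-D/def2-SVP//B3LYP-D3(BJ)/def2-SVP in the gas phase. Set against B3LYP-D3(BJ)/def2-SVP, ωB97X-D/def2-SVP//B3LYP-D3(BJ)/def2-SVP raises the barrier, counted from the reactant at its lowest located minimum, by 5.3 kcal/mol; both barriers are in electronic energy in the gas phase.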